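Put yourself in the forecaster's seat, with nothing before you but the two drawn structures. The forecaster thought at once of a substitution at a saturated carbon. It pictured the fluoride coming in opposite the bromine, and it expected the two hydrogens and the methoxy oxygen on the carbon to flip over like an umbrella.

What caught its eye next? The methoxy group, bonded directly to the reacting carbon. The forecaster reasoned that the carbon would take on some positive character at the top of the path. It argued that the lone pairs of the neighbouring oxygen should feed into that carbon and bring the energy of the transition state down. The forecaster thought bromide a good leaving group, and it expected the new bond to fluorine to be very strong. It also reasoned that a polar medium should stabilise the compact charge of free fluoride better than the spread-out charge at the top, so that a real barrier would remain. From a strongly energy-releasing step and an oxygen-supported carbon the forecaster inferred that the transition state should come early. It expected the bond to bromine to be stretched only somewhat beyond its normal length, and it expected the bond to fluorine to be still long.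

Now to the calculation, and you need names before anything else: partner A is `[F-:9]`, which bears F9, and partner B is `CO[CH2:5][Br:8]`, which bears C5 and Br8. The whole step reads `[F-:9].CO[CH2:5][Br:8]>>CO[CH2:5][F:9].[Br-:8]`. You can read the changes off the drawing: F9-C5 forms and C5-Br8 breaks.

Where do the atoms stand at the saddle point? Take the incoming atom to begin with. The optimised structure has F9-C5 measuring 2.42 Å at the transition state. For scale, the path closes with F9-C5 measuring 1.42 Å at the product end of the path. On this distance, the blind forecast of 2.10 Å for F9-C5 at the transition state came out 0.32 Å too short.

And the leaving group? The starting geometry shows C5-Br8 measuring 2.10 Å at the reactant end of the path. At the top you find C5-Br8 measuring 2.46 Å at the transition state. The forecast of 2.50 Å for C5-Br8 came out 0.04 Å too long, which counts as a hit.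

Lengths tell you where the atoms are; how far has the bonding itself moved? A word on definitions is due here: the charges are IAO charges and the bond orders are of Wiberg's kind, in the IAO basis, at B3LYP-D3(BJ)/ma-def2-SVP (with p functions on hydrogen). The saddle point carries F9-C5 with a bond order of 0.10 at the transition state and C5-Br8 with a bond order of 0.48. Turned into progress, F9-C5 stands at 8% of its change in bond order, while C5-Br8 stands at 41% of its change in bond order. For the pair, the two forming and breaking bonds have made 25% of their change in bond order on average. As to the position of the saddle point along the path, the blind forecast that the transition state would be early holds: this is an early transition state.

You may also ask where the charge goes. At the start the calculation assigns Br8 with a charge of -0.29 e at the reactant end of the path, and at the top Br8 with a charge of -0.62 e at the transition state. The incoming atom begins as F9 with a charge of -0.94 e at the reactant end of the path and reaches the top as F9 with a charge of -0.92 e at the transition state.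

What remains is the energy, and here you must know the convention: unless something else is named, an energy here is an electronic energy at ωB97M-V/def2-TZVP on geometries from B3LYP-D3(BJ)/ma-def2-SVP (with p functions on hydrogen) in a conductor-like polarizable continuum model of acetonitrile, and a barrier is counted from the separated molecules; the geometries were optimised in that medium too. How much does the step release? The two sides are linked by a reaction energy in electronic energy between the separate, relaxed molecules of the two sides at ωB97M-V/def2-TZVP//B3LYP-D3(BJ)/ma-def2-SVP (with p functions on hydrogen) in a conductor-like polarizable continuum model of acetonitrile that comes to -35.3 kcal/mol. What does it cost to bring the partners into shape? In the calculation, the 0.0 kcal/mol of electronic energy to distort partner A, the 5.3 kcal/mol of electronic energy to distort partner B and the electronic interaction energy of -3.2 kcal/mol between them add up to the barrier of 2.1 kcal/mol in electronic energy above the separated molecules at B3LYP-D3(BJ)/ma-def2-SVP (with p functions on hydrogen) in a conductor-like polarizable continuum model of acetonitrile. And how high is the top itself? The saddle point corresponds to a barrier of -0.7 kcal/mol in electronic energy above the separated molecules at ωB97M-V/def2-TZVP//B3LYP-D3(BJ)/ma-def2-SVP (with p functions on hydrogen) in a conductor-like polarizable continuum model of acetonitrile. Set against that figure, the blind forecast of 8.0 kcal/mol for the barrier in electronic energy above the separated molecules at ωB97M-V/def2-TZVP//B3LYP-D3(BJ)/ma-def2-SVP (with p functions on hydrogen) in a conductor-like polarizable continuum model of acetonitrile came out 8.7 kcal/mol too high.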